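`C1CO[B:3]([CH2:2][CH:6]=[CH2:4])O1.FC[CH:5]=[O:1]`

Two bonds have to form, C4-C5 and B3-O1. One bond has to break, C2-B3. I write those down and turn to the partners. `[CH2:4]=[CH:6][CH2:2][B:3]1OCCO1` holds boron B3 in a five-membered ring with two oxygens and two carbons. Outside that ring, B3 carries a chain of three carbons, C2, C6 and C4. The double bond of the chain lies between C6 and C4. `[O:1]=[CH:5]CF` has a double bond between C5 and O1, and C5 carries a fluoromethyl group.

C4 is the end of the chain that does not carry boron. That end bonds to C5, and O1 bonds to B3. C6-C2 rises to a double bond. C4-C6 drops to a single bond. O1-C5 drops to a single bond. In `[CH2:2]=[CH:6][CH2:4][C@@H:5](CF)[O:1][B:3]1OCCO1`, C5 holds O1, C4, the fluoromethyl group and a hydrogen. The chain now ends in a double bond between C6 and C2.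

I have both ends, and now I need the path between them. At the saddle point, the reacting atoms O1, B3, C2, C6, C4 and C5 form a ring of six atoms, and its shape is a boat. The saddle point and the minima on both sides were optimised at B3LYP-D3(BJ)/def2-SVP. Every other level here is a single-point calculation on those geometries. Two things are open. How high is the barrier? How much does that number change when I swap the level and keep the geometries?

I settle the terms now: the level is B3LYP-D3(BJ)/def2-SVP in the gas phase and the energies are given in electronic energy, unless something else is named; a barrier is counted from the separated molecules.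

I take the shifts ahead of the barriers, and I begin by changing the basis set alone. Set against B3LYP-D3(BJ)/def2-SVP, B3LYP-D3(BJ)/6-31G(d)//B3LYP-D3(BJ)/def2-SVP moves the barrier, counted from the separated molecules, by 0.9 kcal/mol, which counts as about the same, both in electronic energy in the gas phase. Next I change the functional and keep the basis set. Set against B3LYP-D3(BJ)/def2-SVP, PBE0-D3(BJ)/def2-SVP//B3LYP-D3(BJ)/def2-SVP lowers the barrier, counted from the separated molecules, by 2.7 kcal/mol, both in electronic energy in the gas phase. Then I change both. Set against B3LYP-D3(BJ)/def2-SVP, M06-2X/def2-TZVP//B3LYP-D3(BJ)/def2-SVP raises the barrier, counted from the separated molecules, by 4.2 kcal/mol, both in electronic energy in the gas phase.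

Now the barriers themselves, in the same order, with the level of the geometries at the head. The calculation starts with a 3.6 kcal/mol barrier in electronic energy above the separated molecules at B3LYP-D3(BJ)/def2-SVP in the gas phase. Next stands a 4.5 kcal/mol barrier in electronic energy above the separated molecules at B3LYP-D3(BJ)/6-31G(d)//B3LYP-D3(BJ)/def2-SVP in the gas phase. Then comes a 0.9 kcal/mol barrier in electronic energy above the separated molecules at PBE0-D3(BJ)/def2-SVP//B3LYP-D3(BJ)/def2-SVP in the gas phase. The last entry is a 7.8 kcal/mol barrier in electronic energy above the separated molecules at M06-2X/def2-TZVP//B3LYP-D3(BJ)/def2-SVP in the gas phase.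

What about the two ends of the step? I go through the levels once more. The step starts from a reaction energy in electronic energy between the separate, relaxed molecules of the two sides at B3LYP-D3(BJ)/def2-SVP in the gas phase that comes to -47.8 kcal/mol. Next stands a reaction energy in electronic energy between the separate, relaxed molecules of the two sides at B3LYP-D3(BJ)/6-31G(d)//B3LYP-D3(BJ)/def2-SVP in the gas phase that comes to -46.9 kcal/mol. Then comes a reaction energy in electronic energy between the separate, relaxed molecules of the two sides at PBE0-D3(BJ)/def2-SVP//B3LYP-D3(BJ)/def2-SVP in the gas phase that comes to -50.0 kcal/mol. The last entry is a reaction energy in electronic energy between the separate, relaxed molecules of the two sides at M06-2X/def2-TZVP//B3LYP-D3(BJ)/def2-SVP in the gas phase that comes to -48.1 kcal/mol.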